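`C[C:3]1(C)[O:2][CH:8]=[C:9]1C(F)(F)F>>C[C:3](C)=[C:9](C(F)(F)F)[CH:8]=[O:2]`

`CCC(=O)[C:9]1=[CH:8][O:2][C:3]1(C)C>>CCC(=O)[C:9]([CH:8]=[O:2])=[C:3](C)C`

As drawn, from left to right, either reaction is a four-electron ring opening of a 2H-oxete.

The trifluoromethyl member and the propanoyl member differ in the group on C9: a trifluoromethyl group in the one, and in the other a propanoyl group, joined through its carbonyl carbon. Each reactant is a four-membered ring of one oxygen and three carbons, with one carbon-carbon double bond in the ring. O2 links C3 and C8, C8 carries a hydrogen and is double-bonded to C9, and C9 closes the ring to C3, which carries two methyl groups. In both members one bond breaks, O2-C3, and the ring opens; no bond forms between atoms that were apart. Along the resulting chain, O2-C8 rises to a double bond, C8-C9 drops to a single bond and C9-C3 rises to a double bond. The changed group stands on C9, next to C3, an end of the breaking bond; C9 keeps its three neighbours, and it is an atom of both C8-C9 and C9-C3. Each product is an open-chain aldehyde, with C8 and O2 as the aldehyde group. C9 is double-bonded to C3, which bears the two methyl groups, and C9 bears the trifluoromethyl group in the trifluoromethyl member and the propanoyl group, its ketone carbonyl intact, in the propanoyl member.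

The numbers compared are barriers at B3LYP-D3(BJ)/def2-SVP in the gas phase; either member's barrier starts from the reactant at its lowest located minimum; no lower barrier is named where the two lie within 1.0 kcal/mol; no structure is optimised anew for the other kind of energy: geometries and harmonic frequencies are those of B3LYP-D3(BJ)/def2-SVP; a free energy here means 298.15 K and an ideal gas at 1 atm for every molecule.

In electronic energy, the trifluoromethyl member has a barrier of 23.0 kcal/mol and the propanoyl member one of 19.7 kcal/mol; between the two lies a gap of 3.3 kcal/mol, the propanoyl member being the lower.

In free energy the calculation gives 20.9 kcal/mol for the trifluoromethyl member and 17.6 kcal/mol for the propanoyl member: the two lie 3.3 kcal/mol apart, and the propanoyl member has the lower barrier.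

With the change of the kind of energy the trifluoromethyl member's barrier moves by -2.1 kcal/mol and the propanoyl member's by -2.1 kcal/mol: taken as the propanoyl member's barrier less the trifluoromethyl member's, the gap is -3.3 kcal/mol before the change and after, the same to the tenth.

Across 368 counted pairs of 264 reactions in this class, the same change of the kind of energy moves a barrier by 1.9 kcal/mol in the median and a pair's gap by 0.4 kcal/mol, sizes without sign; eight of ten gaps move by 1.0 kcal/mol or less; where the gap is called in electronic energy, in 296 pairs, the order holds in free energy in 282, turns in none and is too close to call in 14; this pair is among those counted.

Turning to a further pair of the class, carry the gap over from electronic energy to free energy unchanged and allow 1.0 kcal/mol, which covers eight cases of ten; the barriers themselves move at least twice as far: 1.9 kcal/mol in the median against 0.4 kcal/mol; these numbers are on the change of the kind of energy alone, not on how true the harmonic treatment is.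

Here the gap moves by 0.0 kcal/mol, which is within the allowance of 1.0 kcal/mol; the pair's order holds: the propanoyl member has the lower barrier in electronic energy and in free energy.

How often such an estimate holds was counted on some computed cases of the class; for further cases it may hold less often.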